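`O=C[C:4]([CH:1]=[CH2:6])=[CH2:2].C[C:9](c1ccco1)=[S:7]>>C[C@@:9]1(c2ccco2)[CH2:6][CH:1]=[C:4](C=O)[CH2:2][S:7]1`

`N#C[C:4]([CH:1]=[CH2:6])=[CH2:2].C[C:9](c1ccco1)=[S:7]>>C[C@@:9]1(c2ccco2)[CH2:6][CH:1]=[C:4](C#N)[CH2:2][S:7]1`

Read from left to right, both reactions drawn here are of one class: each is a hetero-Diels-Alder reaction of a diene with a thiocarbonyl compound.

The two reactions differ at one position: the group on C4 is a formyl group in the formyl member and a cyano group in the cyano member. Each diene is a chain of four carbons, C2, C4, C1 and C6, with a double bond at either end, C4-C2 and C6-C1, and a methylene carbon at each terminus. The partner in both members is the same thiocarbonyl compound: C9 is double-bonded to S7 and carries a methyl group and a furan ring. Two bonds form in each reaction, C6-C9 and C2-S7. C9-S7, C4-C2 and C6-C1 each drop to a single bond, and C1-C4 rises to a double bond. The varied group sits on C4, an inner carbon of the diene that takes part in neither new bond and is directly attached to C2, one end of the new C2-S7 bond. Each product is a six-membered ring of S7, C2, C4, C1, C6 and C9, with one sulfur atom and five carbons. The formyl or cyano group stays on C4, now part of the C1-C4 double bond, and C9 bears the methyl group and the furan ring.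

The geometries come from B3LYP-D3(BJ)/def2-SVP for both levels; the numbers compared are electronic energies in the gas phase; a gap is called only where it is larger than 1.0 kcal/mol; either member's barrier starts from the separated molecules. Each member's transition state is the exo one; the endo paths are not compared here. The barriers at M06-2X/def2-TZVP are 9.0 kcal/mol for the formyl member and 11.5 kcal/mol for the cyano member; the gap is 2.5 kcal/mol, and the lower barrier is the formyl member's. For the formyl member the barrier at ωB97M-V/def2-TZVP is 10.8 kcal/mol, for the cyano member it is 13.4 kcal/mol; between the two lies a gap of 2.6 kcal/mol, the formyl member being the lower. Set against M06-2X/def2-TZVP, ωB97M-V/def2-TZVP moves the formyl member's barrier by +1.8 kcal/mol and the cyano member's by +1.9 kcal/mol; the gap between the two, counted as the cyano member's barrier less the formyl member's, changes from +2.5 kcal/mol to +2.6 kcal/mol, by 0.1 kcal/mol. Among 99 counted pairs that 135 reactions of the class form, a barrier's move has a median size of 0.7 kcal/mol, a gap's move one of 0.2 kcal/mol, and eight of ten gaps move by no more than 0.3 kcal/mol; of the 68 pairs with a called gap at M06-2X/def2-TZVP the order is the same at ωB97M-V/def2-TZVP for 63, the other way round for none and too close to call for 5; this pair is among those counted. Turning to a further pair of the class, the gap at ωB97M-V/def2-TZVP is usually found within 0.3 kcal/mol of the gap at M06-2X/def2-TZVP; a barrier by itself moves by 0.7 kcal/mol in the median, at least twice as far as a gap (0.2 kcal/mol); how true either level is lies outside these numbers. This pair's own move of the gap, 0.1 kcal/mol, lies within the 0.3 kcal/mol that covers eight cases of ten; the pair's order holds: the formyl member has the lower barrier at M06-2X/def2-TZVP and at ωB97M-V/def2-TZVP.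

How often such an estimate holds was counted on some computed cases of the class; for further cases it may hold less often.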